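The reaction `CC(C)[C@@H]1[C@@H]([N+](=O)[O-])[C@H:8]2[CH:7]=[CH:1][C@@H:2]1[C:4](=O)[O:9]2>>O=[C:4]=[O:9].CC(C)[C@@H]1[C@@H]([N+](=O)[O-])[CH:8]=[CH:7][CH:1]=[CH:2]1` starts from a bridged lactone. Two bridgehead carbons, C2 and C8, are joined by three bridges of two atoms each: the alkene carbons C1 and C7, the carbonyl carbon C4 with the ring oxygen O9, and a saturated pair of ring carbons. C2 bears C4 and C8 bears O9, so the lactone bridge is held by a carbon-carbon bond at one bridgehead and by a carbon-oxygen bond at the other. The saturated bridge carries the substituents: the carbon joined to C2 bears the isopropyl group, and the carbon joined to C8 bears the nitro group. Neither group stands on a reacting atom, yet each stands directly next to one. Every ring of the bicycle as drawn has six members, and one of them, made of the alkene carbons, the bridgeheads and the saturated bridge, holds no lactone atom. That carbon ring is what the product side shows again, as the cyclohexadiene `CC(C)[C@H]1[CH:2]=[CH:1][CH:7]=[CH:8][C@@H]1[N+](=O)[O-]`, and the lactone bridge leaves as carbon dioxide, `O=[C:4]=[O:9]`. One molecule thus gives two. For this, two bonds must break, C2-C4 and C8-O9, one at each bridgehead. C4 and O9 stay bonded to each other, and O9-C4 rises to a double bond beside the carbonyl group that C4 already has. In the ring, the valences freed at the bridgeheads are taken up by the neighbouring alkene carbons: C2-C1 rises to a double bond, C7-C8 rises to a double bond, and C1-C7 drops to a single bond. The ring of the reactant with one double bond thus becomes a ring with two, joined through C1 and C7, and the isopropyl and nitro groups end up on the two adjacent saturated carbons flanking the diene.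

Energies are electronic, at B3LYP-D3(BJ)/def2-SVP; the barrier is counted from the minimum at the reactant end of the path; each number in a solvent rests on single points at the gas-phase geometries and is set against the gas phase; 0.5 kcal/mol or less counts as about the same. The calculation gives this fragmentation a barrier of 32.3 kcal/mol in the gas phase. The conductor-like model lowers the barrier by 1.4 kcal/mol in acetonitrile and lowers it by 0.7 kcal/mol in toluene. SMD lowers the barrier by 1.2 kcal/mol in acetonitrile and lowers it by 0.7 kcal/mol in toluene. The conductor-like model and SMD lie within 0.5 kcal/mol of each other in the barrier, for each solvent. Charges are IAO charges. The labelled atoms are the bridgeheads C2 and C8, the alkene carbons C1 and C7, the carbonyl carbon C4 and the ring oxygen O9; at them C2-C4 breaks, C8-O9 breaks, C2-C1 rises to a double bond, C7-C8 rises to a double bond, O9-C4 rises to a double bond, and C1-C7 drops to a single bond. At the transition state the labelled atoms bear about as much charge, signs aside, as at the reactant end of the path. Take 100 steps computed alike whose labelled atoms bear about as much charge, signs aside, at the transition state: acetonitrile in the conductor-like model lowers the barrier in 47 of them, leaves it about the same in 35 and raises it in 18; this step is among the 47 with the lower barrier; in SMD acetonitrile lowers this step's barrier. With the geometries unchanged, a better level, ωB97M-V/def2-TZVP, gives this step a gas-phase barrier of 39.3 kcal/mol.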